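`C[C:11]1=[CH:1][C@@H:4]2[O:8][C:9](=O)[C@H:2]1[C:3](C)=[C:6]2C>>C[c:11]1[cH:1][cH:4][c:6](C)[c:3](C)[cH:2]1.O=[C:9]=[O:8]`

`C[C:3]1=[C:6](C)[C@@H:4]2[CH:1]=[C:11](C(F)(F)F)[C@H:2]1[C:9](=O)[O:8]2>>O=[C:9]=[O:8].C[c:3]1[cH:2][c:11](C(F)(F)F)[cH:1][cH:4][c:6]1C`

The two reactions drawn here belong to one class: read from left to right, each is a retro-Diels-Alder loss of carbon dioxide from the bicyclic adduct of a 2-pyrone and an alkyne.

The single change between the two structures is the group on C11: the methyl member carries a methyl group there, the trifluoromethyl member a trifluoromethyl group. Each reactant is a bicyclic lactone with C2 and C4 as its bridgehead carbons, each bearing one hydrogen. Three bridges of two atoms each link these bridgeheads. The first consists of C11 and C1, joined by a double bond, with C11 bonded to C2 and C1 to C4. The second consists of C3 and C6, also joined by a double bond, each bearing a methyl group, with C3 bonded to C2 and C6 to C4. The third is the lactone unit, in which C9 is bonded to C2 and O8 to C4, and C9 also carries a carbonyl oxygen. In both reactions C2-C9 and C4-O8 break, and no bond forms. The lactone unit leaves as carbon dioxide, in which O8-C9 rises to a double bond. The six carbons C2, C11, C1, C4, C6 and C3 remain as one ring, and C2-C11, C2-C3, C1-C4 and C4-C6 gain double-bond character. No bond to C11 breaks or forms. The changed group therefore sits next to C2, an atom that loses a bond, and C1 stands between C11 and C4. The methyl member gives a benzene ring with methyl groups on C11, C3 and C6. The trifluoromethyl member gives a benzene ring with methyl groups on C3 and C6 and the trifluoromethyl group on C11. Carbon dioxide is the other product of each reaction.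

The two barriers have the same kind of zero: the reactant at its lowest located minimum; every barrier below is an electronic energy in the gas phase; no lower barrier is named where the two lie within 1.0 kcal/mol; the energies at both levels rest on the geometries optimised at B3LYP-D3(BJ)/def2-SVP. The methyl member's barrier stands at 14.6 kcal/mol and the trifluoromethyl member's at 16.3 kcal/mol at B3LYP-D3(BJ)/def2-SVP: the two lie 1.7 kcal/mol apart, and the methyl member has the lower barrier. The barriers at ωB97M-V/def2-TZVP are 19.2 kcal/mol for the methyl member and 21.3 kcal/mol for the trifluoromethyl member, a gap of 2.1 kcal/mol with the methyl member as the lower. The barriers move by +4.6 kcal/mol for the methyl member and by +5.0 kcal/mol for the trifluoromethyl member between B3LYP-D3(BJ)/def2-SVP and ωB97M-V/def2-TZVP; the gap between the two, counted as the trifluoromethyl member's barrier less the methyl member's, changes from +1.7 kcal/mol to +2.1 kcal/mol, by 0.4 kcal/mol. With 329 pairs of 247 reactions of this class counted, a barrier's move has a median size of 4.9 kcal/mol, a gap's move one of 0.2 kcal/mol, and eight of ten gaps move by no more than 0.4 kcal/mol; 129 of the pairs have a gap that is called at B3LYP-D3(BJ)/def2-SVP: at ωB97M-V/def2-TZVP the order is kept in 118 of these, turned round in none and too close to call in 11; this pair is among those counted. As for a further pair of this class, carry the gap over from B3LYP-D3(BJ)/def2-SVP to ωB97M-V/def2-TZVP unchanged and allow 0.4 kcal/mol, which covers eight cases of ten; a barrier by itself moves by 4.9 kcal/mol in the median, at least twice as far as a gap (0.2 kcal/mol); these numbers are on the change of level alone, not on how true either level is. Worked on this pair: a move of 0.4 kcal/mol, within the allowance of 0.4 kcal/mol; and the order stands: the lower barrier is the methyl member's at B3LYP-D3(BJ)/def2-SVP and at ωB97M-V/def2-TZVP.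

How often such an estimate holds was counted on some computed cases of the class; for further cases it may hold less often.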